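This discussion takes up the hydrogen member, `[CH:6]#[N+:4][O-:5].[CH2:9]=[S:1]>>[CH:6]1=[N:4][O:5][CH2:9][S:1]1`, and the oxazol-2-yl member, `[CH:6]#[N+:4][O-:5].c1coc([CH:9]=[S:1])n1>>c1coc([C@@H:9]2[O:5][N:4]=[CH:6][S:1]2)n1`. The pair shown is made of two reactions of a single class: from left to right as drawn, a 1,3-dipolar cycloaddition of a nitrile oxide to a thiocarbonyl group each time.

Both members share one left-hand partner, the nitrile oxide `[CH:6]#[N+:4][O-:5]`, with C6 triply bonded to N4, a positive formal charge on N4 and a negative one on O5. Beside it on the left-hand side stands a separate molecule with a double bond between C9 and S1: `[CH2:9]=[S:1]` in the hydrogen member, `c1coc([CH:9]=[S:1])n1` in the oxazol-2-yl member. The right-hand side of each reaction holds one uncharged molecule with a five-membered ring, `[CH:6]1=[N:4][O:5][CH2:9][S:1]1` in the hydrogen member and `c1coc([C@@H:9]2[O:5][N:4]=[CH:6][S:1]2)n1` in the oxazol-2-yl member; the ring runs through C6, N4, O5, C9 and S1. Two bonds form in both reactions: C6-S1 and O5-C9. Gone from the right-hand side are the triple bond C6-N4, which stands there as a double bond, the double bond S1-C9, which drops to a single bond, and both formal charges. The one group that is changed stands on C9: at that position the hydrogen member carries a hydrogen atom, the oxazol-2-yl member an oxazol-2-yl ring. On both sides of each reaction, this group sits directly on C9, an atom whose bonds change.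

What is compared throughout is the reaction energy at B3LYP-D3(BJ)/def2-SVP in the gas phase; the structures of reactants and products were optimised once, at B3LYP-D3(BJ)/def2-SVP, and their harmonic frequencies come from that level too; a difference of 1.0 kcal/mol or less is too close to call; above that, the lower reaction energy is the more negative or less positive one; either member's reaction energy is a difference between the separate, relaxed molecules of the two sides: right-hand side less left-hand side; free energy is meant at 298.15 K, with each molecule as an ideal gas at 1 atm; two molecules end as one in both reactions: translation and rotation are given up for vibration, a loss of entropy that the free energy counts and the electronic energy does not. Taken in electronic energy, the reaction energy is -43.0 kcal/mol in the hydrogen member's case and -35.4 kcal/mol in the oxazol-2-yl member's; the difference comes to 7.6 kcal/mol, and the lower value belongs to the hydrogen member. In free energy, -27.4 kcal/mol is computed as the reaction energy of the hydrogen member, -20.2 kcal/mol as that of the oxazol-2-yl member: the hydrogen member is lower in reaction energy by 7.2 kcal/mol. The oxazol-2-yl member's reaction energy less the hydrogen member's equals the energy of an exchange on paper, in which the oxazol-2-yl member's reaction runs forwards and the hydrogen member's backwards. From electronic energy to free energy, +15.6 kcal/mol is the shift of the hydrogen member's reaction energy and +15.2 kcal/mol that of the oxazol-2-yl member's; with its sign, the difference is +7.6 kcal/mol before and +7.2 kcal/mol after the change, 0.4 kcal/mol apart. In this class, where 83 pairs of 59 reactions are counted, a reaction energy shifts by 16.4 kcal/mol in the median, a difference by 0.8 kcal/mol (sizes only); eight in ten differences change by 1.0 kcal/mol at most; a lower member is named in electronic energy in 55 pairs; in free energy that member stays lower in 53, gives way in none, and the call is too close in 2; this pair is part of that count. If a further pair from the class is to be judged, take the difference as it stands in electronic energy and use that value in free energy: eight pairs out of ten stay within 1.0 kcal/mol; the lower member stays the lower in 53 of 55 pairs that can be ranked; single reaction energies are shifted at least twice as much, 16.4 kcal/mol against 0.8 kcal/mol in the median; the counts compare one setting with the other and give no verdict on the harmonic treatment. The rule, applied to this pair, misses by 0.4 kcal/mol, within the 1.0 kcal/mol allowed; in electronic energy as in free energy, the lower reaction energy belongs to the hydrogen member.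

How often such an estimate holds was counted on some computed cases of the class; for further cases it may hold less often.

With the geometries unchanged, a better level, ωB97M-V/def2-TZVP, gives electronic reaction energies of -49.9 kcal/mol for the hydrogen member and -44.5 kcal/mol for the oxazol-2-yl member.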